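Notes to self on the amino shift in `C/C(O)=C(\N)C(N)=O`, going to `C[C@](N)(O)C(N)=C=O`; with labels the whole thing is `C/[C:8](O)=[C:7](\N)[C:2](=[O:5])[NH2:1]>>C[C@:8](O)([C:7](N)=[C:2]=[O:5])[NH2:1]`.

What the drawing shows. C8 is one end of a carbon-carbon double bond and carries a methyl group and a hydroxyl group. C7, the other end, carries an amino group and is joined to the carbonyl carbon C2. C2 holds the oxygen O5 and the amide nitrogen N1 with its two hydrogens. In the product N1 stands on C8, which now has four single bonds, and C2 is left with only C7 and O5 as neighbours.

So the bookkeeping is this. C8-N1 forms. C2-N1 breaks. C7-C8 drops to a single bond. C2-C7 rises to a double bond. The reacting atoms N1, C2, C7 and C8 close a ring of four atoms at the transition state, with N1 passing from one end of the three-carbon chain to the other.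

Questions to carry along the path. Where in the stretch of bond change does the transition state lie? Do the bonds change in one go or in separate stages? How long are C8-N1 and C2-N1 near the top, and how long at the end of the stretch? How high is the barrier?

Conventions for these notes: bond orders are Wiberg bond orders in the IAO basis, and energies are given in electronic energy at B3LYP-D3(BJ)/def2-SVP in the gas phase, unless something else is named, and a barrier is counted from the minimum at the reactant end of the path.

On the number of stages, along the path the bonds change in one stage. On the place of the top, the transition state comes at 46% of the stretch of the path in which the bonds change, and judged by how far the bond changes have come, the transition state is early.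

Now the two bonds to N1, each taken by itself. The calculation gives that C8-N1 is half changed at 49% of the stretch of the path in which the bonds change. For the other bond it gives that C2-N1 is half changed at 62% of that stretch.

Next, the point close to the top, where the thing to look at is how N1 stands between its two carbons. The calculation gives that 50% into the stretch of the path in which the bonds change, the electronic energy at B3LYP-D3(BJ)/def2-SVP in the gas phase stands at 58.1 kcal/mol above the minimum at the reactant end of the path; C8-N1 is 1.93 Å long (bond order 0.53), C2-N1 is 1.55 Å long (0.79).

The height of the top itself is what I want for later use. The calculation gives a barrier of 59.1 kcal/mol in electronic energy above the minimum at the reactant end of the path at B3LYP-D3(BJ)/def2-SVP in the gas phase. With the second method on the same geometry it gives a barrier of 58.1 kcal/mol in electronic energy above the minimum at the reactant end of the path at ωB97M-V/def2-TZVP//B3LYP-D3(BJ)/def2-SVP in the gas phase.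

What remains is the product end of the stretch. There the things to check are the distance of N1 from C2 and the length of its bond to C8. The calculation gives that 100% into the stretch of the path in which the bonds change, the electronic energy at B3LYP-D3(BJ)/def2-SVP in the gas phase stands at 35.8 kcal/mol above the minimum at the reactant end of the path; C8-N1 is 1.47 Å long (bond order 0.96), C2-N1 is 2.41 Å long (0.09).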